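Looking at `C[N-:7][N+:2]#[C:3]C(F)(F)F.OC[C:1]#[CH:5]>>C[n:7]1[n:2][c:3](C(F)(F)F)[c:1](CO)[cH:5]1`, the eye goes straight to the trifluoromethyl group on C3. The forecaster reasoned that this group would pull down the frontier orbitals of its molecule and that C3 would be strongly electrophilic.

As drawn, from left to right, this step is a 1,3-dipolar cycloaddition of a nitrile imine to an alkyne. Partner A is `C[N-:7][N+:2]#[C:3]C(F)(F)F`, which bears N2, C3 and N7, and partner B is `[CH:5]#[C:1]CO`, which bears C1 and C5. At its reacting end partner A is a chain of three heavy atoms: N7 carries the methyl group and the formal negative charge, N2 in the middle carries the formal positive charge, and C3 carries the trifluoromethyl group. C3-N2 is drawn as a triple bond. Partner B is a terminal alkyne: C1 carries the hydroxymethyl group and C5 carries the hydrogen. In the product five of these atoms make one ring, N7, N2, C3, C1 and C5, and the hydroxymethyl group on C1 ends up beside the trifluoromethyl group on C3. Two bonds form to close that ring, C3-C1 and N7-C5. Every group on the left is still there on the right.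

The forecaster judged C1 to be the electron-richer carbon of the alkyne, probably mistakenly, since in such an alkyne that is usually the terminal carbon, C5. It reasoned that C3-C1 should therefore be the shorter contact at the transition state. The forecaster thought the N7 end with its methyl group should be the less reactive one, so N7-C5 should be the longer contact. The forecaster argued that bending a linear alkyne should be costly. It reasoned that the hydroxymethyl group should offer no strong activation. It judged the barrier by setting that plain alkyne against a dipole with a withdrawing group. The forecaster concluded that long partial bonds, little distortion of the reactants and a strongly exothermic ring closure should put the transition state early on the path.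

How long are the two contacts at the top of the path, how much bond is there, and how high is the climb? The saddle point has a single imaginary frequency of 303i cm-1, and the path has a single stage.

Start with the two carbons. The optimised structure has a C3-C1 distance of 2.37 Å at the transition state, set against a C3-C1 distance of 1.42 Å at the product end of the path. The blind forecast of 2.20 Å for C3-C1 at the transition state was 0.17 Å too short.

Then the nitrogen end of the ring. Here the saddle point shows an N7-C5 distance of 2.42 Å, set against an N7-C5 distance of 1.36 Å at the product end of the path. The blind forecast of 2.50 Å for N7-C5 at the transition state was 0.08 Å too long, which counts as a hit.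

The imaginary mode tells how the two contacts share the motion. C3-C1 makes up 54% of the stretching of the two forming bonds in the imaginary mode, and N7-C5 makes up 46% of the stretching of the two forming bonds in the imaginary mode.

A distance is one thing and a bond is another, and the next question is what lies between those atoms at this point. By bond order is meant the Wiberg bond order in the IAO basis, by charge the IAO charge, at B3LYP-D3(BJ)/def2-SVP. The saddle point shows C3-C1 with a bond order of 0.21 at the transition state and N7-C5 with a bond order of 0.19. C3-C1 has covered 16% of the way to its product bond order, and N7-C5 has covered 15% of the way to its product bond order. The two forming bonds have made 15% of their change in bond order on average. On where the saddle point sits along the path, the blind forecast that the transition state would be early holds: the transition state is early. C3-C1 and N7-C5 are about equally far along at the transition state. The old framework at this point carries N2-N7 with a bond order of 1.54 at the transition state, C3-N2 with a bond order of 2.02 and C1-C5 with a bond order of 2.64.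

Before the energies, a look at the frontier orbitals of the two partners. Partner A has the HOMO of partner A at -7.0 eV at B3LYP-D3(BJ)/def2-SVP and the LUMO of partner A at -1.5 eV at B3LYP-D3(BJ)/def2-SVP. Partner B has the HOMO of partner B at -7.5 eV at B3LYP-D3(BJ)/def2-SVP and the LUMO of partner B at 0.4 eV at B3LYP-D3(BJ)/def2-SVP. Across the pair, the gap from the HOMO of partner A to the LUMO of partner B at B3LYP-D3(BJ)/def2-SVP, 7.5 eV, is larger than the gap from the HOMO of partner B to the LUMO of partner A at B3LYP-D3(BJ)/def2-SVP, 6.0 eV.

Now the cost of the reaction. What follows is free energy (harmonic, 1 atm) at ωB97M-V/def2-TZVP on geometries from B3LYP-D3(BJ)/def2-SVP in the gas phase wherever nothing else is named, with each barrier counted from the complex of the two partners. Over the path as a whole the calculation has a -106.0 kcal/mol reaction energy in free energy (harmonic, 1 atm) between the minima at the two ends of the path at ωB97M-V/def2-TZVP//B3LYP-D3(BJ)/def2-SVP in the gas phase.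

Reaching the top means bending both partners out of their starting shapes. The electronic distortion energy of partner B at B3LYP-D3(BJ)/def2-SVP in the gas phase, 4.4 kcal/mol, is smaller than that of partner A, 9.9 kcal/mol. The 9.9 kcal/mol of electronic energy to distort partner A, the 4.4 kcal/mol of electronic energy to distort partner B and the electronic interaction energy of -11.8 kcal/mol between them add up to the barrier of 2.5 kcal/mol in electronic energy above the separated molecules at B3LYP-D3(BJ)/def2-SVP in the gas phase.

The remaining number is the climb itself, which comes out as a 13.7 kcal/mol barrier in free energy (harmonic, 1 atm) above the complex of the two partners at ωB97M-V/def2-TZVP//B3LYP-D3(BJ)/def2-SVP in the gas phase. The blind forecast of 17.0 kcal/mol for the barrier in free energy (harmonic, 1 atm) above the complex of the two partners at ωB97M-V/def2-TZVP//B3LYP-D3(BJ)/def2-SVP in the gas phase was 3.3 kcal/mol too high.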